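Notes to self on the rearrangement `O[C:2]12C[NH:7][CH2:4][CH:8]1N2>>O[C:2]1(N[CH:8]=[CH2:4])C[NH:7]1`. Start with what the drawing shows. The reactant `O[C:2]12C[NH:7][CH2:4][CH:8]1N2` is a bicycle, a three-membered ring with one nitrogen fused onto a five-membered ring that holds N7. C2 is the junction carbon that carries the hydroxyl group. It is also bonded to the nitrogen of the small ring, to C8 and to a methylene group that leads on to N7. C8 is the other junction carbon, bonded to the same small-ring nitrogen and to the methylene carbon C4. N7 bears one hydrogen and sits between C4 and that other methylene group.

In the product `[CH2:4]=[CH:8]N[C:2]1(O)C[NH:7]1` the hydroxyl group is still on C2. C2-C8 breaks and C4-N7 breaks, while C2-N7 forms. C8-C4 rises to a double bond. So N7, C2 and the unlabelled methylene make up a new three-membered ring, and the old small-ring nitrogen ends up as the link from C2 to a vinyl group. At the saddle point the reacting atoms C2, N7, C4 and C8 form a ring of four atoms.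

What one would expect from the drawing alone, retelling the forecaster. The forecaster reasoned that C2-C8 should be the bond best prepared to break, since the lone pairs on the hydroxyl oxygen and on the small-ring nitrogen could support positive character growing at C2. It expected C2-C8 to stretch first and to be largely gone before N7 would do anything. Only then should the lone pair of N7 swing toward C2, and C4-N7 was expected to weaken as the new bond closes. The forecaster pictured one transition state but two recognisable stages, ring opening and then nitrogen transfer. It thought the saddle point should lie near the middle of the coordinate. For the height it expected a climb that gets little help from the bond being made.

Now the computed path, with two conventions set down beforehand. For the energies, the level is B3LYP-D3(BJ)/def2-SVP in the gas phase and the energies are given in electronic energy, unless something else is named; a barrier is counted from the minimum at the reactant end of the path. For the bonds, by bond order is meant the Wiberg bond order in the IAO basis.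

Where do the three bonds around C2 and N7 stand partway up? Looking at the junction bond and at both bonds of N7, at 25% of the stretch of the path in which the bonds change the electronic energy at B3LYP-D3(BJ)/def2-SVP in the gas phase is 54.5 kcal/mol above the minimum at the reactant end of the path, with C2-N7 at 2.30 Å (bond order 0.06), C2-C8 at 2.15 Å (0.53), C4-N7 at 1.49 Å (0.97).

Next thing to look for is the top of the path. The calculation places it as follows: the transition state comes at 64% of the stretch of the path in which the bonds change. The climb to it comes out as a barrier of 77.0 kcal/mol in electronic energy above the minimum at the reactant end of the path at B3LYP-D3(BJ)/def2-SVP in the gas phase. A single-point check on the same geometries yields a barrier of 78.9 kcal/mol in electronic energy above the minimum at the reactant end of the path at ωB97M-V/def2-TZVP//B3LYP-D3(BJ)/def2-SVP in the gas phase. On the height, the blind forecast of 36.0 kcal/mol for the barrier in electronic energy above the minimum at the reactant end of the path at B3LYP-D3(BJ)/def2-SVP in the gas phase came out 41.0 kcal/mol too low.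

Past the top, what to watch is N7 and its two carbon partners. There, at 76% of the stretch of the path in which the bonds change the electronic energy at B3LYP-D3(BJ)/def2-SVP in the gas phase is 71.6 kcal/mol above the minimum at the reactant end of the path, with C2-N7 at 1.59 Å (bond order 0.76), C2-C8 at 2.35 Å (0.03), C4-N7 at 1.71 Å (0.59).

How do the bond changes line up? Along the path C2-C8 changes before C2-N7. The sequence of the two breaking bonds: the blind forecast that C2-C8 would change before C4-N7 along the path holds: along the path C4-N7 lags behind C2-C8. As for the location of the saddle point, the forecast that the transition state would be central holds: judged by how far the bond changes have come, the transition state is central. The forecast that the path would run in two stages does not hold: the path has a single stage.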